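What barrier does the calculation give for the step `C[N-:2][N+:9](=[C:3](C)C)[CH3:5]>>C[N:2]([N:9]=[C:3](C)C)[CH3:5]`, how does that barrier differ between two kinds of calculation on one set of geometries, where does this step stand among its class, and what is to be allowed for on a next step of that class?

The bond C5-N2 has to form and the bond C5-N9 has to break. What is called its class here: steps of two public data sets, computed anew, whose bonds form, break and change in order between the same elements and in the same pattern as this one's.

The reactant is an azomethine imine, one open-chain molecule of five carbon atoms and two nitrogen atoms, with no ring as drawn. Its two nitrogen atoms are joined by a single bond and carry opposite formal charges: N2 is drawn with a negative charge and N9 with a positive one. N2 bears one methyl group and has N9 as its only other neighbour. N9 has three neighbours: N2, the methyl carbon C5, and C3, to which it is drawn with a double bond. C3 carries two methyl groups and no hydrogen. The group that changes its place is the methyl group C5, which keeps its three hydrogens. It passes from N9 to the directly bonded N2 within the one molecule, and no second molecule takes part. C3-N9 is drawn as a double bond on both sides of the arrow. The methyl groups on C3 and the original methyl group on N2 have no bond among those that change. The product is the hydrazone of acetone: N2 is now neutral and bears two methyl groups, and N9 is neutral with N2 and C3 as its two neighbours.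

Barriers from the minimum at the reactant end of the path, in electronic energy, in the gas phase, on geometries optimised at B3LYP-D3(BJ)/def2-SVP. +0.4 kcal/mol: by so much this step's barrier moves from B3LYP/def2-SVP, 60.4 kcal/mol, to B3LYP-D3(BJ)/def2-SVP, 60.8 kcal/mol. Eight of ten of the 59 steps of its class computed alike show a move between -0.6 kcal/mol and +0.7 kcal/mol, with a median of +0.3 kcal/mol: this step lies inside that span. Between B3LYP/def2-SVP and B3LYP-D3(BJ)/def2-SVP the class's median move is small, +0.3 kcal/mol: on a next step of this class computed alike it is the allowance that counts: 0.9 kcal/mol around the barrier at B3LYP/def2-SVP with the median added, as in eight of ten or more of these steps. For this step the sum is 60.7 kcal/mol and the barrier at B3LYP-D3(BJ)/def2-SVP 60.8 kcal/mol: 0.1 kcal/mol apart, within the allowance; without the median added the miss is 0.4 kcal/mol; this step is itself among the 59 steps counted.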